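Which bonds have to be made and broken, label by label, in `C[N:3](C)[C:2](=O)[NH:1][C:5]#N>>C[N:3](C)[C:5]#N.O=[C:2]=[NH:1]`? This step is classed by the bonds that change in it: a carbon-nitrogen bond forms, two carbon-nitrogen bonds break and a carbon-nitrogen single bond becomes a double bond; the other members are steps that start from one molecule, taken from a public data set and computed anew, that share this pattern. The sorting looks at the changing bonds and at which of them share an atom, at nothing beyond in the molecule; the members hold up to 10 non-hydrogen atoms.

Look at the reactant with me. `C[N:3](C)[C:2](=O)[NH:1][C:5]#N` is a urea that carries a cyano group on one of its nitrogens. What sits at each reacting atom? N3 bears two methyl groups and is bonded to the carbonyl carbon C2. C2 bears a doubly bonded oxygen and stands between N3 and N1. N1 bears one hydrogen and links C2 to C5. C5 is the carbon of the cyano group, triply bonded to its own nitrogen. Now you can name the changes. N3-C5 forms. N1-C5 breaks, and N3-C2 breaks. N1-C2 rises to a double bond. What do you hold at the end? Two molecules. One is dimethylcyanamide, `C[N:3](C)[C:5]#N`, where C5 now bears N3 with its two methyl groups. The other is isocyanic acid, `O=[C:2]=[NH:1]`, where C2 bears double bonds to N1 and to oxygen. And the saddle point between them? There the reacting atoms N3, C2, N1 and C5 form a ring of four atoms.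

The geometries come from B3LYP-D3(BJ)/def2-SVP; the barriers, electronic energies in the gas phase, count from the minimum at the reactant end of the path. This step's barrier reads 53.1 kcal/mol at B3LYP-D3(BJ)/def2-SVP and 51.8 kcal/mol at ωB97M-V/def2-TZVP, a move by -1.3 kcal/mol. For that change the class's median is +0.1 kcal/mol over 162 steps computed alike; eight of ten lie between -2.4 kcal/mol and +4.5 kcal/mol; this step lies inside that span. A small median move, +0.1 kcal/mol: the allowance is what to mind; the barrier at ωB97M-V/def2-TZVP of a next step computed alike is estimated by its barrier at B3LYP-D3(BJ)/def2-SVP with the class's median added, give or take 4.4 kcal/mol: the sum lay that near in eight of ten or more of the steps counted. If nothing is added, this step's barrier at B3LYP-D3(BJ)/def2-SVP is 1.3 kcal/mol off the one at ωB97M-V/def2-TZVP; with the median added the sum reads 53.2 kcal/mol and misses by 1.4 kcal/mol: within the allowance; here the barrier at B3LYP-D3(BJ)/def2-SVP taken as it is lies nearer than the sum. This step is one of the 162 steps counted.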